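The bonds to track sit in this reaction: `CO[C@@]1(C)C[C@@H:3]2[N:1]=[N:6][C@@:2]1(C)[N:5]=[N:7]2>>CO[C@@]1(C)C[CH:3]=[N:1][N:6]=[C:2]1C.[N:7]#[N:5]`. C2-N5 breaks, and N7-C3 breaks. No new atoms are joined, and the other four bonds only change order. C2-N6 rises to a double bond and C3-N1 rises to a double bond, while N1-N6 drops to a single bond. N5-N7 rises to a triple bond and leaves as dinitrogen. In the reactant, C2 and C3 are the bridgehead atoms, tied by three bridges of two atoms each. Two of those bridges are nitrogen pairs, and the third is a methylene next to a carbon bearing a methoxy and a methyl group. The product keeps a six-membered ring.

The step drawn here, read from left to right, is a retro-Diels-Alder loss of dinitrogen from the bicyclic adduct of an azine and an alkene.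

How high is the saddle point on the way out? Once that has a number, what kind of energy is it, and where does the count start? Does the number stay put from one kind of energy to the next?

The level is ωB97M-V/def2-TZVP//B3LYP-D3(BJ)/def2-SVP in the gas phase and the energies are given in electronic energy, unless something else is named; a barrier is counted from the reactant at its lowest located minimum. The calculation puts the loss of nitrogen at a barrier of 11.8 kcal/mol in electronic energy above the reactant at its lowest located minimum at ωB97M-V/def2-TZVP//B3LYP-D3(BJ)/def2-SVP in the gas phase.

Zero-point energy is the vibrational energy a molecule keeps even at absolute zero. With that term in, the step has a barrier of 9.8 kcal/mol in electronic energy with zero-point energy above the reactant at its lowest located minimum at ωB97M-V/def2-TZVP//B3LYP-D3(BJ)/def2-SVP in the gas phase. Enthalpy is the next rung. Here the step carries a barrier of 10.2 kcal/mol in enthalpy above the reactant at its lowest located minimum at ωB97M-V/def2-TZVP//B3LYP-D3(BJ)/def2-SVP in the gas phase. Free energy is the rung after that. The step now carries a barrier of 9.2 kcal/mol in free energy (harmonic, 1 atm) above the reactant at its lowest located minimum at ωB97M-V/def2-TZVP//B3LYP-D3(BJ)/def2-SVP in the gas phase. Next, the low modes get their separate treatment. The saddle point then shows a barrier of 9.3 kcal/mol in free energy (low modes after Grimme, 1 atm) above the reactant at its lowest located minimum at ωB97M-V/def2-TZVP//B3LYP-D3(BJ)/def2-SVP in the gas phase. The standard state is the last thing to change. For the harmonic treatment, the step has a barrier of 9.2 kcal/mol in free energy (harmonic, 1 M) above the reactant at its lowest located minimum at ωB97M-V/def2-TZVP//B3LYP-D3(BJ)/def2-SVP in the gas phase. With the low modes treated as before, it has a barrier of 9.3 kcal/mol in free energy (low modes after Grimme, 1 M) above the reactant at its lowest located minimum at ωB97M-V/def2-TZVP//B3LYP-D3(BJ)/def2-SVP in the gas phase.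

Where does the count begin? Two starting points stand open. The same saddle point, taken along its own path, has a barrier of 11.7 kcal/mol in electronic energy above the minimum at the reactant end of the path at ωB97M-V/def2-TZVP//B3LYP-D3(BJ)/def2-SVP in the gas phase.

The step ends with the ring and free dinitrogen. For that end of the path, the calculation finds a -36.0 kcal/mol reaction energy in electronic energy between the minima at the two ends of the path at B3LYP-D3(BJ)/def2-SVP in the gas phase. Its companion figure is a -38.0 kcal/mol reaction energy in electronic energy between the minima at the two ends of the path at ωB97M-V/def2-TZVP//B3LYP-D3(BJ)/def2-SVP in the gas phase.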